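How high is the barrier for this ring closure, and how far does the number depend on the level of theory?

Begin with the groups in `C[C:2](C)=[N+:7]=[N-:3].C[N:1]=[CH2:6]>>C[N:1]1[N:3]=[N:7][C:2](C)(C)[CH2:6]1`. Two methyl groups sit on C2. Next to C2 stands N7 with its positive formal charge, and N3 ends the chain with its negative one. In the other molecule a methyl group sits on N1, and C6 is a methylene end carrying two hydrogens.

Now read across the arrow. N1-N3 forms and C2-C6 forms. C2-N7 drops to a single bond, and C6-N1 drops to a single bond. The product is a ring of five atoms, with both methyl groups of the diazo carbon still on C2 and the methyl group still on N1.

Your question concerns the saddle point between these structures, where the reacting atoms form a ring of five atoms. The saddle point and the minima on both sides were optimised at B3LYP-D3(BJ)/def2-SVP, and every other level here is a single point on those geometries. Two questions are open. How high is the saddle point at the geometry's own level? And what does each of the other levels give?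

What follows is electronic energy at B3LYP-D3(BJ)/def2-SVP in the gas phase wherever nothing else is named, with each barrier counted from the separated molecules. For the first question, the calculation arrives at a barrier of 11.5 kcal/mol in electronic energy above the separated molecules at B3LYP-D3(BJ)/def2-SVP in the gas phase.

Start the other levels with the one whose name lacks the dispersion term. On these geometries it gives a barrier of 18.4 kcal/mol in electronic energy above the separated molecules at B3LYP/def2-SVP//B3LYP-D3(BJ)/def2-SVP in the gas phase. At B3LYP-D3(BJ)/def2-SVP, in electronic energy, the D3(BJ) dispersion term lowers the barrier, counted from the separated molecules, by 6.9 kcal/mol.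

Now change the functional and the basis set. The single point here carries a barrier of 15.5 kcal/mol in electronic energy above the separated molecules at M06-2X/def2-TZVP//B3LYP-D3(BJ)/def2-SVP in the gas phase. Set against B3LYP-D3(BJ)/def2-SVP, M06-2X/def2-TZVP//B3LYP-D3(BJ)/def2-SVP raises the barrier, counted from the separated molecules, by 3.9 kcal/mol, both in electronic energy in the gas phase.

One further level remains, again on the same geometries. Its single point comes to a barrier of 13.8 kcal/mol in electronic energy above the separated molecules at ωB97M-V/def2-TZVP//B3LYP-D3(BJ)/def2-SVP in the gas phase. Set against B3LYP-D3(BJ)/def2-SVP, ωB97M-V/def2-TZVP//B3LYP-D3(BJ)/def2-SVP raises the barrier, counted from the separated molecules, by 2.3 kcal/mol, both in electronic energy in the gas phase.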